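Take the bonds in `CCCc1ccc[n:9]c1.[CH2:1]1[O:8][O:5]1>>CCCc1ccc[n+:9]([O-:8])c1.[CH2:1]=[O:5]`: N9-O8 has to form, while O8-O5 and O8-C1 have to break. Look at the three-membered ring of C1, O5 and O8 on the left. O8 leaves that ring and ends up on N9, which then carries a formal positive charge, with a formal negative charge on O8. What stays behind? C1 and O5, and O5-C1 rises to a double bond. The step drawn here, read from left to right, is an oxidation of a pyridine at nitrogen to its N-oxide by a dioxirane.

Where does a barrier for this step come from? You need a saddle point, and here it was optimised, along with the minima on both sides, at B3LYP-D3(BJ)/def2-SVP. Every other level you meet today is a single point on those structures. Two questions are open. How high is the barrier at each level, and how far does the number differ from one level to the next? The setting, unless another is named: electronic energy, B3LYP-D3(BJ)/def2-SVP, the gas phase, with a barrier measured from the separated molecules.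

Begin with the level of the geometry, where the calculation gives a barrier that comes to 9.0 kcal/mol above the separated molecules, in electronic energy at B3LYP-D3(BJ)/def2-SVP in the gas phase. And the step as a whole? For that you have a -34.8 kcal/mol reaction energy between the separate, relaxed molecules of the two sides, in electronic energy at B3LYP-D3(BJ)/def2-SVP in the gas phase.

Now keep the same functional and change the basis set alone. Here you get a barrier that comes to 9.2 kcal/mol above the separated molecules, in electronic energy at B3LYP-D3(BJ)/def2-TZVP//B3LYP-D3(BJ)/def2-SVP in the gas phase. The step as a whole comes to a -33.5 kcal/mol reaction energy between the separate, relaxed molecules of the two sides, in electronic energy at B3LYP-D3(BJ)/def2-TZVP//B3LYP-D3(BJ)/def2-SVP in the gas phase. In electronic energy in the gas phase, the change from B3LYP-D3(BJ)/def2-SVP to B3LYP-D3(BJ)/def2-TZVP//B3LYP-D3(BJ)/def2-SVP moves the barrier, counted from the separated molecules, by 0.2 kcal/mol: the two values count as about the same.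

Next, keep that basis set and change the functional. What does ωB97X-D/def2-TZVP say? Its single point yields a barrier that comes to 18.3 kcal/mol above the separated molecules, in electronic energy at ωB97X-D/def2-TZVP//B3LYP-D3(BJ)/def2-SVP in the gas phase. For the whole step, write down a -30.6 kcal/mol reaction energy between the separate, relaxed molecules of the two sides, in electronic energy at ωB97X-D/def2-TZVP//B3LYP-D3(BJ)/def2-SVP in the gas phase. In electronic energy in the gas phase, the change from B3LYP-D3(BJ)/def2-SVP to ωB97X-D/def2-TZVP//B3LYP-D3(BJ)/def2-SVP raises the barrier, counted from the separated molecules, by 9.3 kcal/mol.

One other functional shares that basis set, so take ωB97M-V/def2-TZVP. On the same structures you now find a barrier that comes to 19.7 kcal/mol above the separated molecules, in electronic energy at ωB97M-V/def2-TZVP//B3LYP-D3(BJ)/def2-SVP in the gas phase. Across the step stands a -28.0 kcal/mol reaction energy between the separate, relaxed molecules of the two sides, in electronic energy at ωB97M-V/def2-TZVP//B3LYP-D3(BJ)/def2-SVP in the gas phase. In electronic energy in the gas phase, the change from B3LYP-D3(BJ)/def2-SVP to ωB97M-V/def2-TZVP//B3LYP-D3(BJ)/def2-SVP raises the barrier, counted from the separated molecules, by 10.7 kcal/mol.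

One level remains, and it differs from the level of the geometry in functional and in basis set alike. What do you read there? The single point delivers a barrier that comes to 23.2 kcal/mol above the separated molecules, in electronic energy at M06-2X/6-31G(d)//B3LYP-D3(BJ)/def2-SVP in the gas phase. The whole step comes out as a -24.8 kcal/mol reaction energy between the separate, relaxed molecules of the two sides, in electronic energy at M06-2X/6-31G(d)//B3LYP-D3(BJ)/def2-SVP in the gas phase. In electronic energy in the gas phase, the change from B3LYP-D3(BJ)/def2-SVP to M06-2X/6-31G(d)//B3LYP-D3(BJ)/def2-SVP raises the barrier, counted from the separated molecules, by 14.2 kcal/mol.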